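A: In `O=[N+]([O-])c1ccc(N2[CH2:6][CH:1]=[CH:5][CH2:9]2)cc1>>O=[N+]([O-])c1ccc(-n2[cH:6][cH:1][cH:5][cH:9]2)cc1.[H][H]`, the ring nitrogen carries a para-nitrophenyl group, and next to that nitrogen stand C6 with H6 and C9 with H9.

B: And between those two carbons?

A: C1 and C5, joined by the ring's double bond. The bonds H6-C6 and C9-H9 break, and H6-H9 forms. C6-C1 rises to a double bond, C5-C9 rises to a double bond, and C1-C5 drops to a single bond.

B: What name does the step go by?

A: The step drawn here, read from left to right, is a loss of dihydrogen from a five-membered ring (a 1,4-elimination across the ring).

B: What should one expect from the structures alone?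

A: The forecaster reasoned that both carbon-hydrogen bonds would break in one tight transition state. It expected the forming bond between the hydrogens to repay the breaking bonds only in part. It reasoned that the nitrogen lone pair would do little for the barrier because that pair would already be spread into the nitrophenyl ring.

B: And the energy of the products?

A: The forecaster reasoned that a moderate aromatic gain would be set against two carbon-hydrogen bonds traded for one hydrogen-hydrogen bond, and it concluded that the step would be uphill.

B: Then the energies.

A: With the structures read, one convention serves: what follows is electronic energy at ωB97M-V/def2-TZVP on geometries from B3LYP-D3(BJ)/def2-SVP in the gas phase wherever nothing else is named, with each barrier counted from the reactant at its lowest located minimum. The calculation finds a 58.3 kcal/mol barrier in electronic energy above the reactant at its lowest located minimum at ωB97M-V/def2-TZVP//B3LYP-D3(BJ)/def2-SVP in the gas phase. As to the climb, the blind forecast of 50.0 kcal/mol for the barrier in electronic energy above the reactant at its lowest located minimum at ωB97M-V/def2-TZVP//B3LYP-D3(BJ)/def2-SVP in the gas phase lies 8.3 kcal/mol under the calculated value.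

B: What comes with the nuclear motion?

A: The first correction brings a 53.3 kcal/mol barrier in electronic energy with zero-point energy above the reactant at its lowest located minimum at ωB97M-V/def2-TZVP//B3LYP-D3(BJ)/def2-SVP in the gas phase. Next comes a 52.9 kcal/mol barrier in enthalpy above the reactant at its lowest located minimum at ωB97M-V/def2-TZVP//B3LYP-D3(BJ)/def2-SVP in the gas phase.

B: What is the free energy of activation?

A: It is the height that enters the rate constant through transition-state theory. The harmonic treatment gives a 53.0 kcal/mol barrier in free energy (harmonic, 1 atm) above the reactant at its lowest located minimum at ωB97M-V/def2-TZVP//B3LYP-D3(BJ)/def2-SVP in the gas phase. Its counterpart for the other standard state is a 53.0 kcal/mol barrier in free energy (harmonic, 1 M) above the reactant at its lowest located minimum at ωB97M-V/def2-TZVP//B3LYP-D3(BJ)/def2-SVP in the gas phase.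

B: And the low modes?

A: Here the calculation has a 53.2 kcal/mol barrier in free energy (low modes after Grimme, 1 atm) above the reactant at its lowest located minimum at ωB97M-V/def2-TZVP//B3LYP-D3(BJ)/def2-SVP in the gas phase and a 53.2 kcal/mol barrier in free energy (low modes after Grimme, 1 M) above the reactant at its lowest located minimum at ωB97M-V/def2-TZVP//B3LYP-D3(BJ)/def2-SVP in the gas phase.

B: Same geometries, other levels?

A: On the geometries optimised at B3LYP-D3(BJ)/def2-SVP, the saddle point's and those of the minima on both sides, the barrier in electronic energy above the reactant at its lowest located minimum in the gas phase comes to 57.3 kcal/mol at B3LYP-D3(BJ)/def2-SVP, 59.6 kcal/mol at B3LYP-D3(BJ)/6-31G(d), 56.3 kcal/mol at PBE0-D3(BJ)/def2-TZVP, 60.5 kcal/mol at ωB97X-D/def2-TZVP and 58.3 kcal/mol at ωB97M-V/def2-TZVP.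

B: Taken one at a time?

A: Set against B3LYP-D3(BJ)/def2-SVP, B3LYP-D3(BJ)/6-31G(d)//B3LYP-D3(BJ)/def2-SVP raises the barrier, counted from the reactant at its lowest located minimum, by 2.3 kcal/mol, both in electronic energy in the gas phase. Next in turn, set against B3LYP-D3(BJ)/def2-SVP, ωB97X-D/def2-TZVP//B3LYP-D3(BJ)/def2-SVP raises the barrier, counted from the reactant at its lowest located minimum, by 3.2 kcal/mol, both in electronic energy in the gas phase. Finally, set against B3LYP-D3(BJ)/def2-SVP, PBE0-D3(BJ)/def2-TZVP//B3LYP-D3(BJ)/def2-SVP moves the barrier, counted from the reactant at its lowest located minimum, by 1.0 kcal/mol, which counts as about the same, both in electronic energy in the gas phase.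

B: Where does the step lead?

A: The path ends with a 13.1 kcal/mol reaction energy in electronic energy between the minima at the two ends of the path at ωB97M-V/def2-TZVP//B3LYP-D3(BJ)/def2-SVP in the gas phase. The geometry's own level gives a 13.1 kcal/mol reaction energy in electronic energy between the minima at the two ends of the path at B3LYP-D3(BJ)/def2-SVP in the gas phase. Full separation brings a 14.5 kcal/mol reaction energy in electronic energy between the separate, relaxed molecules of the two sides at ωB97M-V/def2-TZVP//B3LYP-D3(BJ)/def2-SVP in the gas phase. The blind forecast of 6.0 kcal/mol for the reaction energy in electronic energy between the separate, relaxed molecules of the two sides at ωB97M-V/def2-TZVP//B3LYP-D3(BJ)/def2-SVP in the gas phase lies 8.5 kcal/mol under the calculated value.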